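My four-membered ring ketone can open to a Z-alkene or to an E-alkene: how high is the barrier on each path, and in what do the two paths differ?

Let us begin with what the two paths share, and that is the starting structure, `CC(C)[C:9]1=[CH:2][C:4](=O)[C@@H:5]1[Si](C)(C)C`. Read the ring atom by atom. Four atoms make it up: C9, C2, C4 and C5. C9 carries the isopropyl group and is joined by a double bond to C2, which carries one hydrogen. C4 is the carbonyl carbon. C5 carries one hydrogen and the trimethylsilyl group, and it is bonded to both C4 and C9.

Now write out the change for one of the paths: `CC(C)[C:9]1=[CH:2][C:4](=O)[C@@H:5]1[Si](C)(C)C>>CC(C)/[C:9]([CH:2]=[C:4]=O)=[CH:5]/[Si](C)(C)C`. Go through it bond by bond. C4-C5 breaks, and the ring is open. C9-C5 rises to a double bond. C2-C9 drops to a single bond. C4-C2 rises to a double bond, and C4 ends up with double bonds to both C2 and its oxygen. Look at the open chain that results. C9 still carries the isopropyl group, and C5 still carries the trimethylsilyl group and its hydrogen.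

That same list of bonds belongs to both paths, and this is the point to hold on to. The atoms joined to one another are identical in the two products. The fork lies in the name of the alkene alone. One path ends in the Z-alkene, `CC(C)/[C:9]([CH:2]=[C:4]=O)=[CH:5]/[Si](C)(C)C`, and the other in the E-alkene, `CC(C)/[C:9]([CH:2]=[C:4]=O)=[CH:5]\[Si](C)(C)C`. Compare the two strings and you will find one difference: the arrangement of the trimethylsilyl group about the new double bond C9-C5.

Three questions are open, then. How high is each transition state above the shared reactant? Where along its own path does each transition state stand? And how do the two products stand in energy against that reactant? We take them in turn, beginning with the barriers.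

For the energies we need a convention: the level is ωB97M-V/def2-TZVP//B3LYP-D3(BJ)/def2-SVP in the gas phase and the energies are given in electronic energy, unless something else is named; a barrier is counted from the reactant at its lowest located minimum. For the two ring openings, from the E-alkene path to the Z-alkene path the barrier in electronic energy above the reactant at its lowest located minimum at ωB97M-V/def2-TZVP//B3LYP-D3(BJ)/def2-SVP in the gas phase goes down by 3.9 kcal/mol, from 28.9 kcal/mol to 25.0 kcal/mol. With those two barriers in hand, the Z-alkene path is favoured over the E-alkene path, of the paths computed.

Now to the transition states themselves, and to what can be compared between them. By bond order is meant the Wiberg bond order in the IAO basis, by charge the IAO charge, at B3LYP-D3(BJ)/def2-SVP. Take the breaking bond and the two carbon atoms at its ends, the natural things to inspect in a ring opening. Here the two paths are about the same in the C4-C5 distance, the charge on C4 and the charge on C5, all at the transition state. Turn next to the place of each saddle point along its path, where the two differ: the Z-alkene transition state is late, while the E-alkene transition state is central.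

Then come the two products, each taken as a separate, relaxed molecule against the reactant. The reaction energy in electronic energy between the separate, relaxed molecules of the two sides at ωB97M-V/def2-TZVP//B3LYP-D3(BJ)/def2-SVP in the gas phase on the E-alkene path, 2.8 kcal/mol, and that on the Z-alkene path, 3.3 kcal/mol, are about the same.

Beside the first pair of barriers stands a second pair, and you can read the two side by side for yourself: the barrier in electronic energy above the reactant at its lowest located minimum at B3LYP-D3(BJ)/def2-SVP in the gas phase on the E-alkene path, 25.9 kcal/mol, is higher than that on the Z-alkene path, 22.4 kcal/mol.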